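In `COC(=O)[CH:9]=[N+:2]=[N-:1].C[C:3](C)=[N:5]CC#N>>COC(=O)[C@H:9]1[N:2]=[N:1][N:5](CC#N)[C:3]1(C)C`, a methyl ester group and a hydrogen sit on C9 of the diazo compound, two methyl groups sit on C3 of the imine, and a cyanomethyl group sits on N5. As drawn, from left to right, this step is a 1,3-dipolar cycloaddition of a diazo compound to an imine. The diazo compound `COC(=O)[CH:9]=[N+:2]=[N-:1]` contains a chain of three atoms running from C9 through N2 to the terminal N1, with a formal positive charge on N2 and a formal negative charge on N1. The imine `C[C:3](C)=[N:5]CC#N` has a double bond between C3 and N5; C3 carries no hydrogen, and N5 carries a methylene group that leads to the cyano group. The bonds within the ester group and the cyano group are drawn alike on both sides of the reaction. Two bonds form in this step. C9-C3 joins the carbon end of the diazo compound to the imine carbon, and N1-N5 joins the terminal nitrogen to the imine nitrogen. C9-N2 drops to a single bond, and C3-N5 drops to a single bond. N2 and N1 are drawn with a double bond between them on both sides of the reaction. In the transition state the ester carbonyl group is s-trans to the C9-N2 double bond, and the reacting atoms form a ring of five atoms. The product `COC(=O)[C@H:9]1[N:2]=[N:1][N:5](CC#N)[C:3]1(C)C` is neutral in every atom as drawn and contains a five-membered ring with three adjacent nitrogen atoms, N2, N1 and N5. In that ring, C9 is a stereocentre bearing the hydrogen and the ester group, C3 bears the two methyl groups, and N5 bears the cyanomethyl group. Geometries from B3LYP-D3(BJ)/def2-SVP; on them electronic energies in the gas phase, barriers from the separated molecules. From M06-2X/def2-TZVP to ωB97M-V/def2-TZVP this step's barrier goes from 25.8 kcal/mol to 23.4 kcal/mol: by -2.4 kcal/mol. The 54 steps of its class computed alike show -1.8 kcal/mol in the median for that change, eight of ten between -2.4 kcal/mol and -0.9 kcal/mol: this step lies at the lower edge of that span. Add the class's median to a barrier at M06-2X/def2-TZVP: in eight of ten or more of these steps the sum lay within 0.9 kcal/mol of the barrier at ωB97M-V/def2-TZVP; on a next step of the class allow for as much. For this step too the sum came within the allowance: 24.0 kcal/mol, 0.6 kcal/mol from its barrier at ωB97M-V/def2-TZVP; with nothing added the two barriers lie 2.4 kcal/mol apart; this step is itself among the 54 steps counted.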